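Two bonds have to be made in `[CH2:1]=[N+:6]=[N-:7].CN(C)[C:9]#[N:2]>>CN(C)[C:9]1=[N:2][N:7]=[N:6][CH2:1]1`: C1-C9 and N7-N2. No bond is drawn as broken outright, but C1-N6 drops to a single bond, and C9-N2, a triple bond in the nitrile `CN(C)[C:9]#[N:2]`, is drawn as a double bond in the product. In the diazo compound `[CH2:1]=[N+:6]=[N-:7]`, C1 is the methylene end and N7 the terminal nitrogen, with N6 between them; N6 carries the formal positive charge and N7 the formal negative one. In the nitrile, C9 bears the dimethylamino group, and that group stays on C9 in the drawing. Count what each partner brings: the diazo compound supplies C1, N6 and N7, the nitrile supplies C9 and N2, so the drawn product has a ring of five atoms. C1 keeps its two hydrogens and ends up as a ring carbon bonded to C9 and N6. The drawn product carries no formal charges.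

As drawn, from left to right, this step is a 1,3-dipolar cycloaddition of a diazo compound to a nitrile.

A chemist planning to make this ring wants three things from the calculation: where the transition state lies, how high the barrier is, and what the step gives back. Some ground rules for the numbers: what follows is electronic energy at B3LYP-D3(BJ)/def2-SVP in the gas phase wherever nothing else is named, with each barrier counted from the complex of the two partners. By bond order is meant the Wiberg bond order in the IAO basis, by charge the IAO charge.

Start with the atom pairs C1, C9 and N7, N2, the two pairs that have to end up bonded. At 1% of the stretch of the path in which the bonds change the electronic energy at B3LYP-D3(BJ)/def2-SVP in the gas phase is 17.3 kcal/mol above the complex of the two partners, with C1-C9 at 2.61 Å (bond order 0.07), N7-N2 at 2.61 Å (0.04).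

Where does the transition state lie? The transition state lies at 36% of the stretch of the path in which the bonds change.

How high is the barrier? The calculation finds a barrier in electronic energy above the complex of the two partners at B3LYP-D3(BJ)/def2-SVP in the gas phase that comes to 26.1 kcal/mol. Next to that comes a barrier in electronic energy above the complex of the two partners at ωB97M-V/def2-TZVP//B3LYP-D3(BJ)/def2-SVP in the gas phase that comes to 26.6 kcal/mol.

How far have the bond changes come at that point? Judged by how far the bond changes have come at the transition state, 30% on average (under 40% early, over 60% late), the transition state is early; the per cent of the stretch says where it lies on the way, which is another measure. The path has a single stage.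

Now take C1-C9 and N7-N2 again, past the transition state. At 74% of the stretch of the path in which the bonds change the electronic energy at B3LYP-D3(BJ)/def2-SVP in the gas phase is 5.0 kcal/mol above the complex of the two partners, with C1-C9 at 1.57 Å (bond order 0.91), N7-N2 at 1.92 Å (0.72). At 74% of that stretch the path is not yet at its end: the energy there lies 21.6 kcal/mol above the minimum at the product end of the path. For the step as drawn, the calculation gives a -16.6 kcal/mol reaction energy in electronic energy between the minima at the two ends of the path at B3LYP-D3(BJ)/def2-SVP in the gas phase.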